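Look at the reactant, `C[C:6](=[C:1]=O)[C@H:9](N)[C@H:8](C)N`, and ask what sits on each reacting atom. C1 is the middle carbon of a cumulated unit: on one side it is doubly bonded to oxygen, on the other to C6. C6 bears a methyl group and is singly bonded to C9. C9 carries an amino group and a hydrogen, and it is bonded to C8. C8 in turn carries a methyl group, an amino group and a hydrogen. Now the product, `C/[C:6]([C:1](=O)[C@H:8](C)N)=[CH:9]\N`. What has changed? C8, with all its substituents, stands on C1, which is now a ketone carbon. So C8-C9 breaks and C8-C1 forms. In the drawing C1-C6 drops to a single bond, and C6-C9 rises to a double bond, with the amino group on C9 at its outer carbon. The four atoms C1, C6, C9 and C8 make up the ring of reacting atoms at the saddle point.

What would you anticipate with only the drawings in hand? A forecaster who saw only the structures reasoned that the amino group on C9 should feed electron density toward the growing double bond. It reasoned that this help should steady C9 as the old bond stretches. The forecaster judged C1 to be the natural place for C8 to attach, so it expected that no outside reagent would be needed. It thought that moving a saturated carbon through a bridged arrangement should cost energy, but it expected the amino assistance and a strong release of energy to keep the barrier below that of an unassisted shift. The forecaster reasoned that such a release should place the saddle point close to the reactant. It therefore expected the old bond to be only partly stretched and the new bond to be still long. It also expected the breaking bond to have changed more in bond order than the forming one.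

How long are the two bonds in the picture at the saddle point? The calculation gives 2.23 Å for C8-C9 and 2.15 Å for C8-C1 at the transition state. On the breaking bond: the forecast of 1.90 Å for C8-C9 came out 0.33 Å too short. On the forming bond: the forecast of 2.10 Å for C8-C1 came out 0.05 Å too short, which counts as a hit.

How far has each bond changed there? A word on definitions comes before the answer: bond orders are Wiberg bond orders in the IAO basis and charges are IAO charges, at B3LYP-D3(BJ)/def2-SVP on the data set's geometries. The calculation finds a C8-C9 bond order of 0.34 at the transition state and a C8-C1 bond order of 0.37. In shares of the whole change, C8-C9 has made 65% of its change in bond order, and C8-C1 has made 39% of its change in bond order. On the comparison of these two bonds: the blind forecast that C8-C9 would be further along than C8-C1 at the transition state has the numbers leaning in its favour: they put C8-C9 ahead, though not by enough on every measure for a firm call. What about the two bonds of the backbone? For these the calculation gives a C1-C6 bond order of 1.52 at the transition state and a C6-C9 bond order of 1.08. And where does the saddle point stand between the two sides? By the calculation, the two forming and breaking bonds have made 52% of their change in bond order on average, and this is a central transition state. On this measure the saddle point lies further from the reactant than the forecaster expected.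

Now you can ask how high the barrier is. The convention for the energies: barriers are counted from the reactant as the data set optimised it on its own; unless something else is named they are given in electronic energy, in the gas phase, at B3LYP-D3/TZVP. The energies are the RGD1 data set's own, at B3LYP-D3/TZVP; the set assigned the saddle point to this reaction with a trained classifier and reports no path followed from it at a DFT level; bond orders and charges are ours, at B3LYP-D3(BJ)/def2-SVP on the data set's geometries. The data set lists this step in the opposite direction: the side told here as the reactant is the one that it lists as the product, and the barrier told here is counted from the data set's own energies of the saddle point and of that side. For the shift of C8 the calculation gives a barrier of 54.9 kcal/mol in electronic energy at B3LYP-D3/TZVP in the gas phase (above the reactant as the data set optimised it on its own). On that height: the blind forecast of 32.0 kcal/mol for the barrier in electronic energy at B3LYP-D3/TZVP in the gas phase (above the reactant as the data set optimised it on its own) came out 22.9 kcal/mol too low. How do the two sides compare? The calculation gives a reaction energy of -17.8 kcal/mol in electronic energy at B3LYP-D3/TZVP in the gas phase (between the molecules of the two sides, each as the data set optimised it on its own). And the way back? For that direction the calculation gives a 72.7 kcal/mol reverse barrier in electronic energy at B3LYP-D3/TZVP in the gas phase (above the product as the data set optimised it on its own).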